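`C/[N:8]=[N+:5](\C)[N-:6]C(=O)C(F)(F)F.FC(F)(F)[C:9]#[C:2]C(F)(F)F`

Bonds to make: two, N8-C9 and N6-C2, in `C/[N:8]=[N+:5](\C)[N-:6]C(=O)C(F)(F)F.FC(F)(F)[C:9]#[C:2]C(F)(F)F>>C[N:8]1[N:5](C)[N:6](C(=O)C(F)(F)F)[C:2](C(F)(F)F)=[C:9]1C(F)(F)F`. No bond is drawn as broken outright, so everything else on the list is a change of order.

Note to self: read the chain properly. In `C/[N:8]=[N+:5](\C)[N-:6]C(=O)C(F)(F)F`, N8 carries a methyl group and a double bond to N5. N5 carries the second methyl group, a formal plus charge and a single bond to N6. N6 carries a formal minus charge and the trifluoroacetyl group. So N8 and N6 are the two ends of the chain, and these are the atoms that take new bonds.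

The other partner, `FC(F)(F)[C:9]#[C:2]C(F)(F)F`, is an alkyne: C9 and C2 share a triple bond, and each carries one trifluoromethyl group. It is symmetric as drawn, and only the labels tell the two carbons apart.

Which end goes to which carbon? N8 takes C9 and N6 takes C2, and the chain closes onto the alkyne. Now the product, `C[N:8]1[C:9](C(F)(F)F)=[C:2](C(F)(F)F)[N:6](C(=O)C(F)(F)F)[N:5]1C`: walk the ring N8, N5, N6, C2, C9 and count five atoms. In it N8-N5 drops to a single bond and C9-C2 drops to a double bond, with both trifluoromethyl groups still in place. N5-N6 is single on both sides as drawn.

Bookkeeping on the drawing: the lone pair on N6 becomes N6-C2, one pair of the triple bond becomes N8-C9, and one pair of the N8-N5 double bond ends as a lone pair on N5. That is three pairs moving round the ring. The formal charges are gone from the product, where each of N8, N5 and N6 has three single bonds.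

Both new bonds belong to one step, and at the saddle point the reacting atoms form a ring of five atoms.

Energies are electronic, at B3LYP-D3(BJ)/def2-SVP; the barrier is counted from the complex of the two partners; each number in a solvent rests on single points at the gas-phase geometries and is set against the gas phase; 0.5 kcal/mol or less counts as about the same. The calculation gives a barrier of 10.0 kcal/mol in the gas phase. For acetonitrile, the conductor-like model raises the barrier by 1.2 kcal/mol; SMD raises it by 1.2 kcal/mol. For toluene, the conductor-like model raises the barrier by 0.6 kcal/mol; SMD raises it by 0.6 kcal/mol. Of the two solvents in the conductor-like model, acetonitrile gives the higher barrier, by 0.6 kcal/mol. By charge is meant the IAO charge. The labelled atoms are the three chain nitrogens N8, N5 and N6 and the two alkyne carbons C9 and C2, where N8-C9 and N6-C2 form, N8-N5 drops to a single bond, C9-C2 drops to a double bond, and N5-N6 stands single as drawn on both sides. At the transition state the labelled atoms bear 0.17 e less charge, signs aside, than at the reactant end of the path. In every 100 steps computed alike whose labelled atoms bear over 0.10 e less charge, signs aside, at the transition state, acetonitrile in the conductor-like model lowers the barrier in 31, raises it in 34 and leaves it about the same in 35: this step belongs to the 34 with the higher barrier; in SMD acetonitrile raises this step's barrier.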